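Look at the drawing and ask what sits on or next to each reacting atom: `c1ccc([CH:6]=[N+:7]=[N-:4])cc1.C1CC[C:5](=[S:2])CC1>>c1ccc([C@@H:6]2[N:7]=[N:4][C:5]3(CCCCC3)[S:2]2)cc1`. The step drawn here, read from left to right, is a 1,3-dipolar cycloaddition of a diazo compound to a thiocarbonyl group. What do you find on C6? It carries one hydrogen and a phenyl ring, and a double bond joins it to N7. N7 bears the positive formal charge of the diazo group. N4, at the open end of that chain, bears the negative formal charge and has N7 as its one neighbour. And on the other molecule? C5 is a member of a six-membered carbon ring, where two methylene groups flank it, and a double bond joins it to S2. S2 has no other neighbour. Which new bonds do you have to draw? There are two. C6-S2 forms, and it links the carbon that holds the phenyl ring to sulfur. N4-C5 forms, and it links the terminal nitrogen to the ring carbon. C6-N7 drops to a single bond, and S2-C5 drops to a single bond. What is new in the product? You now have a five-membered ring of one sulfur, two nitrogens and two carbons. C5 is the spiro centre shared with the six-membered ring and now bears both nitrogen and sulfur. C6 now bears sulfur, nitrogen, hydrogen and the phenyl ring, and it is a stereocentre as drawn. Both nitrogens are formally neutral. Electronic energies in the gas phase, barriers from the separated molecules; both levels on geometries from B3LYP-D3(BJ)/def2-SVP. From B3LYP-D3(BJ)/def2-SVP to B3LYP-D3(BJ)/def2-TZVP this step's barrier goes from 2.1 kcal/mol to 4.7 kcal/mol: by +2.6 kcal/mol. Over 47 steps of the class, computed alike, that change has a median of +3.5 kcal/mol; its middle eight tenths run from +2.3 kcal/mol to +4.1 kcal/mol: this step lies inside that span. For a next step computed alike expect the barrier at B3LYP-D3(BJ)/def2-TZVP within 1.2 kcal/mol of its barrier at B3LYP-D3(BJ)/def2-SVP plus the class's median: in the class itself that held for eight of ten or more of the steps. By themselves this step's two barriers differ by 2.6 kcal/mol; the sum with the median is 5.6 kcal/mol, 0.9 kcal/mol the distance left: within the allowance. The 47 steps counted include this step.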